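In `c12c(c[c:1](cc2C)[Cl:6])nc(N2CCN(CC2)C)o1.[n-:2]1cccn1>>C1N(CCN(C1)C)c1nc2c[c:1](-[n:2]3cccn3)cc(C)c2o1.[Cl-:6]`, C1 of the substrate bears Cl6, and both ring neighbours of C1 carry hydrogen. A methyl group sits on the ring carbon next but one to C1. The six-membered carbon ring of the substrate is fused to a five-membered ring that holds one nitrogen and one oxygen. The carbon between these two heteroatoms bears a six-membered ring with two nitrogens: one is joined to that carbon, and the other carries a methyl group. The pyrazolide is a five-membered ring with two adjacent nitrogens. Its formal negative charge stands on N2. Two bonds change: C1-N2 forms and C1-Cl6 breaks, which leaves chloride. The change drawn is an attack by an anionic nucleophile on an aromatic carbon that carries a halogen.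

How high is the barrier of this step? Which kind of energy is meant, and from which zero is it counted? For what comes next, gas-phase electronic energy is meant, counted from the isolated molecules, except where stated. Both geometries and energies were produced by OrbMol v2, a neural network potential. The step carries a barrier that comes to 14.1 kcal/mol above the isolated molecules, in electronic energy. One starting conformer lies behind the barrier.

The next kind of energy on hand brings in the vibrations. In the treatment of low modes after Grimme, the entropy of each vibration lies between that of a harmonic oscillator and that of a free rotor, the closer to the rotor the softer the vibration, while zero-point energy and enthalpy stay harmonic. With this treatment this step shows a barrier that comes to 26.2 kcal/mol above the isolated molecules, in free energy (298 K and 1 atm, low modes treated after Grimme). The barrier counted from the separate molecules rises by 12.1 kcal/mol once free energy takes the place of electronic energy.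

From where is the barrier counted? Two partners allow a second zero. That zero gives a barrier that comes to 34.6 kcal/mol above the complex of the two partners, in electronic energy. From the complex of both partners the electronic barrier is 20.5 kcal/mol higher than from the separated molecules. Its free-energy counterpart is a barrier that comes to 33.6 kcal/mol above the partners' complex, in free energy.

Where does the step lead? This step has a reaction energy that comes to -26.2 kcal/mol between the two end minima, with the products still together as one complex (a count from the complex of the reactants, not from the separated molecules), in electronic energy. The potential approximates ωB97M-V/def2-TZVPD. The energy of the saddle point was lowered by three tenths of a kcal/mol, to agree with DFT on similar steps.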